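`N1[C@@H]2[C@H]1[C@@H:5]1[O:8][C@H:3]21`

Let us stand at the board with the forecaster's opening thought: it pictured a small fused tricycle whose C3-C5 bond would be ready to give way. Here is what we have drawn, `N1[C@@H]2[C@H]1[C@@H:5]1[O:8][C@H:3]21`, with a three-membered nitrogen ring and a three-membered oxygen ring on opposite edges of a four-membered carbon ring. C3-C5 belongs to the oxygen ring and to the four-membered ring alike. On the product side we write `N1[C@@H]2[C@H]1[C-:5]=[O+:8][CH2:3]2`. C3-C5 breaks, C5-H5 breaks, and C3-H5 forms, so O8 remains as a link between C3 and C5 and a five-membered ring results. In the drawing C5 carries a formal negative charge and O8 a formal positive one.

How did the forecaster weigh this? The forecaster reasoned that the cleavage would be eased by the small fused rings and by the oxygen lone pair. The forecaster argued that the hydrogen shift would be awkward, since H5 would have to pass between two carbons that move apart. The forecaster assumed that the charge-separated product would lie above the closed reactant in energy. It reasoned that the barrier should therefore exceed that of ordinary shifts, though it expected ring opening to soften it. The forecaster concluded that the transition state should be late. It expected H5 to be shared almost evenly, and it expected the forming C3-H5 contact to be the shorter of the two.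

Now we go to the computed saddle point, where the reacting atoms C3, H5 and C5 form a ring of three atoms. We take the hydrogen's new partner, and the optimised structure has C3-H5 measuring 1.29 Å at the transition state. On that distance, the forecast of 1.33 Å for C3-H5 was 0.04 Å too long, which counts as a hit. The old partner comes next, and we find C5-H5 measuring 1.40 Å. The forecast of 1.38 Å for C5-H5 was 0.02 Å too short, which counts as a hit. The carbon-carbon edge itself starts as C3-C5 measuring 1.46 Å at the reactant end of the path and appears as C3-C5 measuring 1.77 Å at the transition state.

We then ask how high this point lies, and a convention is needed: unless something else is named, an energy here is an electronic energy at B3LYP-D3(BJ)/def2-SVP in the gas phase, and a barrier is counted from the minimum at the reactant end of the path. The calculation gives a barrier in electronic energy above the minimum at the reactant end of the path at B3LYP-D3(BJ)/def2-SVP in the gas phase that comes to 59.4 kcal/mol. Set against this number, the blind forecast of 44.0 kcal/mol for the barrier in electronic energy above the minimum at the reactant end of the path at B3LYP-D3(BJ)/def2-SVP in the gas phase was 15.4 kcal/mol too low.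

What remains is where along the path the saddle point sits. A word on the bookkeeping: the bond orders are of Wiberg's kind, in the IAO basis and the charges are IAO charges. For the three bonds we are following, on average the three forming and breaking bonds stand at 53% of their change in bond order at the transition state. As to the position, the blind forecast that the transition state would be late does not hold: the saddle point is central.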